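We begin with which groups sit on the reacting atoms of `CO/[CH:6]=[CH:8]/CCC/[CH:5]=[C:7](\F)[CH:9]=[CH2:3]>>CO[C@H:6]1[CH2:3][CH:9]=[C:7](F)[C@@H:5]2CCC[C@@H:8]21`. The methoxy group stands on C6, and C6 is double-bonded to C8. Fluorine stands on C7, inside the four-carbon unit C3, C9, C7, C5. A chain of three methylene groups joins C8 to C5, so both reacting units belong to one molecule. C3-C6 and C5-C8 form, C9-C7 rises to a double bond, and C3-C9, C7-C5 and C6-C8 each drop to a single bond. The drawn product has a six-membered ring fused to a five-membered ring. The step drawn here, read from left to right, is an intramolecular Diels-Alder reaction. The ring fusion at the saddle point is cis.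

What height should we write down for this climb? The forecaster reasoned that the methoxy group would donate electrons and that the fluorine would withdraw them only weakly. It expected a poor electronic match in either direction, so the barrier should lie near an unactivated case. The forecaster thought the tether would help by holding the two units together. Folding the three-methylene chain should still cost some energy. For the overall energy change, the forecaster reasoned that two sigma bonds replacing two pi bonds should be strongly downhill. It thought the cis-fused skeleton would give back only a modest amount of that.

Unless the sentence names something else, read every energy as electronic energy at ωB97M-V/def2-TZVP on geometries from B3LYP-D3(BJ)/def2-SVP in the gas phase and every barrier as measured from the reactant at its lowest located minimum. The calculation gives a barrier of 34.7 kcal/mol above the reactant at its lowest located minimum, in electronic energy at ωB97M-V/def2-TZVP//B3LYP-D3(BJ)/def2-SVP in the gas phase. On the height of the climb, the blind forecast of 26.0 kcal/mol for the barrier in electronic energy above the reactant at its lowest located minimum at ωB97M-V/def2-TZVP//B3LYP-D3(BJ)/def2-SVP in the gas phase proved 8.7 kcal/mol too low.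

Now we walk through the kinds of energy. Zero-point energy is the vibrational energy that a molecule keeps even in its lowest vibrational state. With that term in place we have a barrier of 34.7 kcal/mol above the reactant at its lowest located minimum, in electronic energy with zero-point energy at ωB97M-V/def2-TZVP//B3LYP-D3(BJ)/def2-SVP in the gas phase. Enthalpy comes next, with a barrier of 33.6 kcal/mol above the reactant at its lowest located minimum, in enthalpy at ωB97M-V/def2-TZVP//B3LYP-D3(BJ)/def2-SVP in the gas phase. Free energy brings a barrier of 37.5 kcal/mol above the reactant at its lowest located minimum, in free energy (harmonic, 1 atm) at ωB97M-V/def2-TZVP//B3LYP-D3(BJ)/def2-SVP in the gas phase. Turning to the low modes, we write a barrier of 36.5 kcal/mol above the reactant at its lowest located minimum, in free energy (low modes after Grimme, 1 atm) at ωB97M-V/def2-TZVP//B3LYP-D3(BJ)/def2-SVP in the gas phase. Changing the standard state gives us a barrier of 37.5 kcal/mol above the reactant at its lowest located minimum, in free energy (harmonic, 1 M) at ωB97M-V/def2-TZVP//B3LYP-D3(BJ)/def2-SVP in the gas phase. Its partner for the low-mode treatment is a barrier of 36.5 kcal/mol above the reactant at its lowest located minimum, in free energy (low modes after Grimme, 1 M) at ωB97M-V/def2-TZVP//B3LYP-D3(BJ)/def2-SVP in the gas phase.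

Where does the count start? So far we count from the reactant at its lowest located minimum. The minimum at the reactant end of the path is a starting point of its own, and from there we have a barrier of 31.6 kcal/mol above the minimum at the reactant end of the path, in electronic energy at ωB97M-V/def2-TZVP//B3LYP-D3(BJ)/def2-SVP in the gas phase.

Now, where the step leads. The step has a reaction energy of -33.2 kcal/mol between the minima at the two ends of the path, in electronic energy at B3LYP-D3(BJ)/def2-SVP in the gas phase. The calculation finds a reaction energy of -37.5 kcal/mol between the minima at the two ends of the path, in electronic energy at ωB97M-V/def2-TZVP//B3LYP-D3(BJ)/def2-SVP in the gas phase. We also write a reaction energy of -36.4 kcal/mol between the reactant and the product, each at its lowest located minimum, in electronic energy at ωB97M-V/def2-TZVP//B3LYP-D3(BJ)/def2-SVP in the gas phase. The blind forecast of -36.0 kcal/mol for the reaction energy in electronic energy between the reactant and the product, each at its lowest located minimum at ωB97M-V/def2-TZVP//B3LYP-D3(BJ)/def2-SVP in the gas phase proved 0.4 kcal/mol too high, which counts as a hit.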